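Start at the reactant end of the path, with the anion `C[O:1][C@@:7]([O-:3])([C:9](C)=[O:5])[CH:6]1OCCO1`. C7 carries four groups: the methoxy oxygen O1, the negatively charged oxygen O3, the acetyl carbon C9 with its double bond to O5, and C6. C6 holds one hydrogen and two ring oxygens. The ring has five members, two of them oxygen. The full step as drawn is `C[O:1][C@@:7]([O-:3])([C:9](C)=[O:5])[CH:6]1OCCO1>>C[O:1][C:7](=[O:3])[C@@:9](C)([O-:5])[CH:6]1OCCO1`. The step drawn here, read from left to right, is a 1,2-shift of a carbon group in the alkoxide adduct of an aliphatic 1,2-diketone, the migration step of the benzilic ester rearrangement.

Reading the two sides against each other, the ring carbon C6 has moved from C7 to C9. So C7-C6 breaks and C6-C9 forms, in the same step. O3-C7 rises to a double bond, and C7 becomes the carbon of an ester group that still holds O1. C9-O5 drops to a single bond. As drawn, the negative charge stands on O3 in the reactant and on O5 in the product, and C9 ends with four groups: its methyl group, O5, C6 and C7. C7 is joined to C9 on both sides.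

Those are the facts anyone can take from the drawing. What the drawing leaves open is the order of events and the height of the climb, and for those the calculation has to speak. Energies are given in electronic energy at B3LYP-D3(BJ)/ma-def2-SVP (with p functions on hydrogen) in a conductor-like polarizable continuum model of water, unless something else is named, and a barrier is counted from the minimum at the reactant end of the path; the geometries were optimised in that medium too. Bond orders are Wiberg bond orders in the IAO basis and charges are IAO charges. The path runs in one stage.

Where on that path does the transition state lie? The transition state comes at 39% of the stretch of the path in which the bonds change. To see the atoms there, take C6 and its two partners, C7 and C9: at 39% of the stretch of the path in which the bonds change the electronic energy at B3LYP-D3(BJ)/ma-def2-SVP (with p functions on hydrogen) in a conductor-like polarizable continuum model of water is 19.0 kcal/mol above the minimum at the reactant end of the path, with C6-C9 at 2.31 Å (bond order 0.22), C7-C6 at 2.14 Å (0.34). How much of the change in the two bonds is done at that place? The two forming and breaking bonds have made 43% of their change in bond order at the transition state, on average: by that measure (under 40% early, over 60% late) it is central; where it lies on the way, in per cent of the stretch, is another measure. Which of the two bonds has come further at the transition state? C7-C6 is further along than C6-C9 at the transition state.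

The cost of moving C6 from C7 to C9 is a barrier in electronic energy above the minimum at the reactant end of the path at B3LYP-D3(BJ)/ma-def2-SVP (with p functions on hydrogen) in a conductor-like polarizable continuum model of water that comes to 19.0 kcal/mol. Beside it stands a barrier in electronic energy above the minimum at the reactant end of the path at ωB97M-V/def2-TZVP//B3LYP-D3(BJ)/ma-def2-SVP (with p functions on hydrogen) in a conductor-like polarizable continuum model of water that comes to 24.7 kcal/mol.

And do the two bonds change together or one after the other? Along the path C7-C6 changes before C6-C9. Bond by bond, C7-C6 is half changed at 31% of the stretch of the path in which the bonds change, and C6-C9 is half changed at 61% of that stretch.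

Then look again at C6-C9 and C7-C6: at 98% of the stretch of the path in which the bonds change the electronic energy at B3LYP-D3(BJ)/ma-def2-SVP (with p functions on hydrogen) in a conductor-like polarizable continuum model of water is 0.6 kcal/mol below the minimum at the reactant end of the path, with C6-C9 at 1.65 Å (bond order 0.83), C7-C6 at 2.41 Å (0.02). The point at 98% of that stretch is not the path's end: its energy stands 9.2 kcal/mol above the minimum at the product end of the path. The step has a reaction energy in electronic energy between the minima at the two ends of the path at B3LYP-D3(BJ)/ma-def2-SVP (with p functions on hydrogen) in a conductor-like polarizable continuum model of water that comes to -9.8 kcal/mol.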